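`C[S@@H+:3][SiH2-:6]`

As drawn, a methyl group sits on the sulfur S3, and S3 also carries the hydrogen H3 and the silicon Si6, which bears two hydrogens of its own: `C[S@@H+:3][SiH2-:6]>>C[S:3][SiH3:6]`. As drawn, from left to right, this step is a shift of a hydrogen from sulfur to silicon in the Lewis adduct of a silylene with a single thiol molecule, the second half of the insertion into the S-H bond, computed in the gas phase.

The reactant is methanethiol bound through sulfur to the parent silylene, drawn with a formal plus charge on S3 and a formal minus charge on Si6. Its sulfur has three different partners, and the drawing gives S3 a fixed configuration. The product is methyl silyl sulfide, a neutral molecule with no formal charge on any atom. Si6-H3 is the new bond on the product side, and S3-H3 is gone: H3 passes from S3 to Si6. In the product, S3 has two partners, the methyl carbon and Si6, and no hydrogen. Si6 now carries three hydrogens, the former H3 among them.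

Both levels are run on one set of geometries, from B3LYP-D3(BJ)/def2-SVP; electronic energies in the gas phase are used throughout; by reaction energy is meant the difference between the reactant and the product, each at its lowest located minimum. At B3LYP-D3(BJ)/def2-SVP this step's reaction energy is -43.2 kcal/mol; at ωB97M-V/def2-TZVP it is -44.3 kcal/mol; that is a shift of -1.1 kcal/mol. Within the class, over 141 counted steps, the shift has its median at -1.7 kcal/mol; -2.5 kcal/mol to -0.9 kcal/mol holds eight of ten; this step is among those counted and lies inside that span. With a further step of this class in hand, its reaction energy at B3LYP-D3(BJ)/def2-SVP less 1.7 kcal/mol stands for the one at ωB97M-V/def2-TZVP, allowing 0.8 kcal/mol, as far as that span reaches from the median; it is the shift's spread that the margin measures: how near either level comes to the true value is another matter. Worked on this step, -43.2 kcal/mol less 1.7 kcal/mol makes -44.9 kcal/mol; the value computed at ωB97M-V/def2-TZVP is -44.3 kcal/mol; the two values lie 0.6 kcal/mol apart, inside the margin; taken over unchanged, the value at B3LYP-D3(BJ)/def2-SVP would lie 1.1 kcal/mol from the one at ωB97M-V/def2-TZVP.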